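On seeing `c1ccc(/[CH:2]=[CH:6]/C(CC(=O)C(OCC)=O)=O)n1Cc1ccccc1Cl.[CH:9]1[CH:8]=[CH:4]C[CH:3]=1>>[C@@H:3]12[CH:9]=[CH:8][C@@H:4]([C@H:6](C(=O)CC(=O)C(=O)OCC)[C@H:2]1c1n(ccc1)Cc1c(Cl)cccc1)C2`, the forecaster thought that the cyclopentadiene would add across the carbon-carbon double bond next to the ketone. The forecaster was given the drawings, the bonds that change, the method and what was asked, and no number.

As drawn, the step is a Diels-Alder reaction.

What do the structures show? The substrate carries an ethyl ester, a second ketone and a methylene group in its tail. C6 stands next to the ketone on the alkene, and C2 bears a pyrrole ring whose nitrogen carries a benzyl group with a chlorine on its ring. Two bonds form, C2-C3 and C6-C4. C6-C2 becomes a single bond, as do C3-C9 and C8-C4, while C9-C8 becomes double.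

Which new bond should be the shorter at the saddle point? The forecaster reasoned that the ketone would withdraw electron density through conjugation. It expected the largest acceptor coefficient on C2, the carbon remote from the carbonyl. The forecaster concluded that C2-C3 should be the more advanced bond and C6-C4 the less advanced one. It thought the pyrrole ring would donate into the enone and make C2 less electrophilic. It expected a moderate gap between the two lengths, with C2-C3 the shorter.

How high should the barrier be? The forecaster assumed a simple enone with this diene as its yardstick. It reasoned that the pyrrole ring would cost conjugation and reduce the acceptor power of the alkene. The forecaster judged that the methylene group would keep the diketo ester tail out of conjugation with the alkene, with a small effect on the barrier. It expected the pyrrole ring to raise the barrier above the yardstick.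

Now the calculation. The neural network potential OrbMol v2 provided the energies and coordinates. The potential stands in for ωB97M-V/def2-TZVPD. A small network taught on like steps at the potential's target DFT level corrected geometries and energies alike. Counting starts at the partners' complex, in gas-phase electronic energy.

How long are the two new bonds? The optimised saddle structure has C2-C3 at 2.12 Å at the saddle point. The forecast of 2.15 Å for C2-C3 is 0.03 Å longer than the calculated value. For the bond on C6, the same structure shows C6-C4 of length 2.37 Å at the saddle. The guess of 2.40 Å for C6-C4 is 0.03 Å longer than the calculated value. Beside these two lengths stand C2-C3 at 1.57 Å at the product end and C6-C4 at 1.58 Å at the product end.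

What do the bonds look like in that one picture? Bond orders (Wiberg) and charges were taken from GFN2-xTB. The saddle point carries a bond order of 0.34 for C2-C3 at the saddle and a bond order of 0.22 for C6-C4. The alkene of the substrate shows a bond order of 1.40 for C6-C2. The ring of the cyclopentadiene carries a bond order of 1.45 for C3-C9, a bond order of 1.37 for C9-C8 and a bond order of 1.53 for C8-C4.

What does the step release, and what does it cost? The calculation arrives at an energy of reaction of -25.9 kcal/mol between the path's two minima. The climb to the saddle point comes out as a 16.0 kcal/mol barrier. The blind guess of 21.0 kcal/mol for the barrier lies 5.0 kcal/mol over the calculated value. A single arrangement and conformer of the partners was followed, and a lower one may exist. The carbonyl group on the alkene lies away from the diene (exo), and the other approach is not told here.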